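A: Look at `CO[C@@H]1[C@@H]([N+](=O)[O-])[C@H:8]2[CH:1]=[CH:7][C@@H:4]1[C:6](=O)[O:2]2>>O=[C:6]=[O:2].CO[C@@H]1[C@@H]([N+](=O)[O-])[CH:8]=[CH:1][CH:7]=[CH:4]1`. On the left, C8 bears O2 and C4 bears the carbonyl carbon C6. The carbon next to C8 carries the nitro group and the carbon next to C4 carries the methoxy group. The double bond C7-C1 bridges C8 and C4. Both groups stand one atom away from the reacting atoms.

B: And what happens to those atoms?

A: As drawn, from left to right, this step is a retro-Diels-Alder loss of carbon dioxide from the bicyclic adduct of a 2-pyrone and an alkene.

B: Which bonds change, then?

A: C4-C6 and C8-O2 break. O2-C6 rises to a double bond, C4-C7 and C1-C8 rise to double bonds, and C7-C1 drops to a single bond. The ring becomes `CO[C@H]1C=CC=C[C@@H]1[N+](=O)[O-]`.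

B: What would one expect from the structures alone?

A: The forecaster reasoned that two strong carbon-oxygen double bonds in a very stable small molecule should supply a strong driving force. It thought that the loss of two sigma bonds should partly offset that force. It expected the step to be downhill in electronic energy. The forecaster argued that both breaking bonds would have to stretch before the new pi system develops. It expected the withdrawing groups to lower the barrier slightly.

B: How high is the climb?

A: The level is ωB97M-V/def2-TZVP//B3LYP-D3(BJ)/def2-SVP in the gas phase, the energies are given in electronic energy and a barrier is counted from the reactant at its lowest located minimum, unless something else is named. The calculation gives a 39.6 kcal/mol barrier above the reactant at its lowest located minimum, in electronic energy at ωB97M-V/def2-TZVP//B3LYP-D3(BJ)/def2-SVP in the gas phase. The blind forecast of 31.0 kcal/mol for the barrier in electronic energy above the reactant at its lowest located minimum at ωB97M-V/def2-TZVP//B3LYP-D3(BJ)/def2-SVP in the gas phase was 8.6 kcal/mol too low.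

B: Is there a second place to count from?

A: The minimum at the reactant end of the path is a starting point of its own, with a 39.6 kcal/mol barrier above the minimum at the reactant end of the path, in electronic energy at ωB97M-V/def2-TZVP//B3LYP-D3(BJ)/def2-SVP in the gas phase.

B: And on the same geometries at other levels?

A: On the geometries optimised at B3LYP-D3(BJ)/def2-SVP, the saddle point's and those of the minima on both sides, the barrier in electronic energy above the reactant at its lowest located minimum in the gas phase comes to 32.2 kcal/mol at B3LYP-D3(BJ)/def2-SVP, 32.0 kcal/mol at B3LYP/6-31G(d), 40.1 kcal/mol at M06-2X/6-311+G(d,p), 40.5 kcal/mol at M06-2X/def2-TZVP and 39.6 kcal/mol at ωB97M-V/def2-TZVP.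

B: Set against the level of the geometries themselves?

A: In electronic energy in the gas phase, the change from B3LYP-D3(BJ)/def2-SVP to B3LYP/6-31G(d)//B3LYP-D3(BJ)/def2-SVP moves the barrier, counted from the reactant at its lowest located minimum, by 0.2 kcal/mol: the two values count as about the same. Next, in electronic energy in the gas phase, the change from B3LYP-D3(BJ)/def2-SVP to M06-2X/6-311+G(d,p)//B3LYP-D3(BJ)/def2-SVP raises the barrier, counted from the reactant at its lowest located minimum, by 7.9 kcal/mol. Then, in electronic energy in the gas phase, the change from B3LYP-D3(BJ)/def2-SVP to M06-2X/def2-TZVP//B3LYP-D3(BJ)/def2-SVP raises the barrier, counted from the reactant at its lowest located minimum, by 8.3 kcal/mol.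

B: What does a continuum medium do?

A: Going from the gas phase to a conductor-like polarizable continuum model of acetonitrile at B3LYP-D3(BJ)/def2-SVP, in electronic energy, lowers the barrier, counted from the reactant at its lowest located minimum, by 1.2 kcal/mol. Alongside that, going from the gas phase to the SMD (solvation model based on density) continuum model of acetonitrile at B3LYP-D3(BJ)/def2-SVP, in electronic energy, moves the barrier, counted from the reactant at its lowest located minimum, by 0.9 kcal/mol: the two values count as about the same. For the other medium, going from the gas phase to a conductor-like polarizable continuum model of toluene at B3LYP-D3(BJ)/def2-SVP, in electronic energy, moves the barrier, counted from the reactant at its lowest located minimum, by 0.6 kcal/mol: the two values count as about the same. Finally, going from the gas phase to the SMD (solvation model based on density) continuum model of toluene at B3LYP-D3(BJ)/def2-SVP, in electronic energy, moves the barrier, counted from the reactant at its lowest located minimum, by 0.4 kcal/mol: the two values count as about the same.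

B: Where does the step lead?

A: The path ends with a reaction energy of -6.9 kcal/mol between the minima at the two ends of the path, in electronic energy at ωB97M-V/def2-TZVP//B3LYP-D3(BJ)/def2-SVP in the gas phase. The same two ends show a reaction energy of -10.4 kcal/mol between the minima at the two ends of the path, in electronic energy at B3LYP-D3(BJ)/def2-SVP in the gas phase. There is also a reaction energy of -2.1 kcal/mol between the separate, relaxed molecules of the two sides, in electronic energy at ωB97M-V/def2-TZVP//B3LYP-D3(BJ)/def2-SVP in the gas phase. The blind forecast of -12.0 kcal/mol for the reaction energy in electronic energy between the separate, relaxed molecules of the two sides at ωB97M-V/def2-TZVP//B3LYP-D3(BJ)/def2-SVP in the gas phase was 9.9 kcal/mol too low.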